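`N#CC[C:9]#[N+:6][S-:3].CO/[CH:7]=[CH:2]/C=O>>CO[C@@H:7]1[C:9](CC#N)=[N:6][S:3][C@H:2]1C=O`

`C[C:9]#[N+:6][S-:3].CO/[CH:7]=[CH:2]/C=O>>CO[C@H:7]1[C:9](C)=[N:6][S:3][C@@H:2]1C=O`

The two reactions drawn here belong to one class: read from left to right, each is a 1,3-dipolar cycloaddition of a nitrile sulfide to an alkene.

The alkene is the same molecule in the cyanomethyl member and in the methyl member: a double bond C7-C2 with a methoxy group on C7 and a formyl group on C2. The nitrile sulfide is also built alike in each, as a chain of C9, N6 and S3, with C9 triply bonded to N6, a formal positive charge on N6 and a formal negative charge on S3. Each reaction forms two bonds: C9-C7 joins the nitrile carbon to the alkene carbon bearing the methoxy group, and S3-C2 joins sulfur to the alkene carbon bearing the formyl group. No bond breaks. C7-C2 drops to a single bond, and C9-N6, drawn triple in the reactant, is drawn double in the product. The one group that differs stands on C9, an atom that gains a bond: the cyanomethyl member has a methylene carbon there, carrying a cyano group, and the methyl member has a methyl group. The product of each member is a five-membered ring of C7, C9, N6, S3 and C2, uncharged as drawn, with C7 and C2 as its two stereocentres.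

At 1.0 kcal/mol or less a gap counts as too close to call; either member's barrier starts from the separated molecules; all barriers here are electronic energies from one level, B3LYP-D3(BJ)/def2-SVP; one set of geometries, from the gas phase, serves both media.

The cyanomethyl member's barrier stands at 2.4 kcal/mol and the methyl member's at 5.8 kcal/mol in the gas phase: the two lie 3.4 kcal/mol apart, and the cyanomethyl member has the lower barrier.

The barriers in a conductor-like polarizable continuum model of toluene are 5.0 kcal/mol for the cyanomethyl member and 8.8 kcal/mol for the methyl member: the cyanomethyl member has the lower barrier, by 3.8 kcal/mol.

Set against the gas phase, the conductor-like model of toluene moves the cyanomethyl member's barrier by +2.6 kcal/mol and the methyl member's by +3.0 kcal/mol; the methyl member's barrier less the cyanomethyl member's makes a gap of +3.4 kcal/mol before the change and of +3.8 kcal/mol after, a move of 0.4 kcal/mol.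

For the 529 pairs counted in this class, which 374 reactions make up, a gap moves by 0.3 kcal/mol in the median where a barrier moves by 1.5 kcal/mol (sizes alone), and by 0.6 kcal/mol or less in eight pairs of ten; of the 285 pairs with a called gap in the gas phase the order is the same in the conductor-like model of toluene for 259, the other way round for none and too close to call for 26; the class's count takes in this pair too.

If a further pair of this class is in question, the gap in the conductor-like model of toluene is estimated as the gap in the gas phase, plus or minus 0.6 kcal/mol in eight cases of ten; against a gap's 0.3 kcal/mol, a barrier's own median move is 1.5 kcal/mol: twice as much or more; what is counted is what the change of medium does to a pair's gap, not the error of the continuum model.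

For this pair the gap's move is 0.4 kcal/mol: within the 0.6 kcal/mol that covers eight cases of ten; the pair's order holds: the cyanomethyl member has the lower barrier in the gas phase and in the conductor-like model of toluene.

How often such an estimate holds was counted on some computed cases of the class; for further cases it may hold less often.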